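What sits on the reacting atoms? The first reactant, `[C:4](=[NH:7])=[CH:9][C-:1]=[NH2+:3]`, is a short chain. C1 carries a formal negative charge and is drawn with a double bond to the positively charged amino nitrogen N3. C1 is joined through C9 to C4, and C4 has two cumulated double bonds, one to C9 and one to the imine nitrogen N7. The second reactant is ethane, `C[CH3:10]`, in which C10 bears a methyl group and the hydrogen H10.

Which bonds have to change? In the product, `[H]/[N:7]=[CH:4]/[CH:9]=[C:1](/[NH2:3])[CH2:10]C`, the ethyl group stands on C1 and the former H10 stands on C4. C10-C1 forms, C4-H10 forms and C10-H10 breaks. In the chain, C1-N3 drops to a single bond, C1-C9 rises to a double bond and C9-C4 drops to a single bond. The formal charges of the reactant are gone in the product. The reacting atoms C1, C9, C4, H10 and C10 form a ring of five atoms at the transition state.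

What would one expect from the structures alone? The forecaster reasoned that ethane brings no activation, since its bond to hydrogen was thought to be strong and unpolarised. The forecaster argued that a saturated C10 should be a poor partner for the carbanion carbon C1. It reasoned that C4 would have to pull H10 away while C1 binds the alkyl fragment, so the barrier should be high. The forecaster thought that hydrogen moves easily between heavy atoms and that C4 should be the electrophilic site. It therefore expected C10-H10 to be considerably stretched at the saddle point and C10-C1 to remain long, with C10-H10 expected to be further from its reactant value than C10-C1.

How long are the three bonds at the saddle point? The calculation gives 2.53 Å for C10-C1 and 1.26 Å for C4-H10 and 1.43 Å for C10-H10 at the transition state. On the new carbon-carbon distance: the forecast of 2.25 Å for C10-C1 came out 0.28 Å too short. On the breaking bond to hydrogen: the forecast of 1.40 Å for C10-H10 came out 0.03 Å too short, which counts as a hit.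

How far has each bond come? One convention is needed here: bond orders are Wiberg bond orders in the IAO basis and charges are IAO charges, at B3LYP-D3(BJ)/def2-SVP on the data set's geometries. For the two bonds to hydrogen, C10-H10 has made 58% of its change in bond order at the transition state, and C4-H10 has made 58% of its change in bond order. For the carbon-carbon bond, C10-C1 has made 31% of its change in bond order. On the two bonds at C10: the blind forecast that C10-H10 would be further along than C10-C1 at the transition state holds: at the transition state, C10-H10 is further along than C10-C1. Over all three, the three forming and breaking bonds have made 49% of their change in bond order on average at the transition state, and the saddle point is central.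

What has the chain done at the saddle point? The calculation finds a C1-C9 bond order of 1.54 at the transition state and a C9-C4 bond order of 1.24. At the two ends it finds a C1-N3 bond order of 1.41 and a C4-N7 bond order of 1.89.

Where does the charge sit on the atoms that exchange the hydrogen? The calculation puts -0.27 e on C10, 0.12 e on H10 and 0.10 e on C4.

How high is the barrier? For the energies, the level is B3LYP-D3/TZVP in the gas phase and the energies are given in electronic energy, unless something else is named; a barrier is counted from the separate reactants, each as the data set optimised it on its own. The energies are the RGD1 data set's own, at B3LYP-D3/TZVP; the set assigned the saddle point to this reaction with a trained classifier and reports no path followed from it at a DFT level; bond orders and charges are ours, at B3LYP-D3(BJ)/def2-SVP on the data set's geometries. The calculation gives a barrier of 45.3 kcal/mol in electronic energy at B3LYP-D3/TZVP in the gas phase (above the separate reactants, each as the data set optimised it on its own). On this height: the blind forecast of 40.0 kcal/mol for the barrier in electronic energy at B3LYP-D3/TZVP in the gas phase (above the separate reactants, each as the data set optimised it on its own) came out 5.3 kcal/mol too low.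

How do the two sides compare? The calculation gives a reaction energy in electronic energy at B3LYP-D3/TZVP in the gas phase (between the molecules of the two sides, each as the data set optimised it on its own) that comes to -55.3 kcal/mol. For the way back it gives a reverse barrier in electronic energy at B3LYP-D3/TZVP in the gas phase (above the product as the data set optimised it on its own) that comes to 100.6 kcal/mol.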